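`CCO/[CH:8]=[CH:3]/[CH2:2][O:6][C:1](N(C)C)=[S:4]`

The bonds to make and break are S4-C8 and O6-C2, in this reaction: `CCO/[CH:8]=[CH:3]/[CH2:2][O:6][C:1](N(C)C)=[S:4]>>CCO[C@H:8]([CH:3]=[CH2:2])[S:4][C:1](N(C)C)=[O:6]`. The step drawn here, read from left to right, is a [3,3] rearrangement of an O-allylic thiono compound to the S-allylic thiolo compound, drawn as one step.

Left side, for my own reference: a thiocarbamate, with C1 carrying a dimethylamino group, a double bond to S4 and a single bond to O6. O6 is bonded to the methylene carbon C2, and C2 is bonded to C3. C3 and C8 are doubly bonded, drawn trans, with C2 on C3 opposite the ethoxy group on C8. Right side: again a thiocarbamate, but with sulfur as the bridge, as S4 links C1 to C8. S4-C8 is the new bond and O6-C2 is lost. C1-O6 rises to a double bond, and S4-C1 drops to a single bond. In the three-carbon part, C2-C3 rises to a double bond and C3-C8 drops to a single bond. C2 is a terminal methylene on the right. C8 there carries four different groups: hydrogen, the ethoxy oxygen, S4 and the vinyl group. It is a stereocentre, drawn as one enantiomer, and the left side has none.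

The geometries come from B3LYP-D3(BJ)/def2-SVP and stay the same at both levels; a reaction energy is the difference between the reactant and the product, each at its lowest located minimum; electronic energies in the gas phase are used throughout. For this step the calculation gives a reaction energy of -6.7 kcal/mol at B3LYP-D3(BJ)/def2-SVP and of -8.6 kcal/mol at B3LYP-D3(BJ)/def2-TZVP; that is a shift of -1.9 kcal/mol. In this class, with 367 steps counted, the same change of level shifts the reaction energy by -2.3 kcal/mol in the median, by -2.7 kcal/mol to -1.8 kcal/mol in eight of ten; among those counted, this step lies inside that span. For a further step in this class, the reaction energy at B3LYP-D3(BJ)/def2-TZVP is estimated as the one at B3LYP-D3(BJ)/def2-SVP less 2.3 kcal/mol, give or take 0.5 kcal/mol, as far as that span reaches from the median; the margin is on the shift between the two levels alone, not on how accurate either level is. For this step the rule yields -6.7 kcal/mol less 2.3 kcal/mol, that is -9.0 kcal/mol, where B3LYP-D3(BJ)/def2-TZVP gives -8.6 kcal/mol; the two values lie 0.4 kcal/mol apart, inside the margin; if the 2.3 kcal/mol is left out, the gap comes to 1.9 kcal/mol.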